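The bonds that have to be made and broken are read from the reaction as drawn: `O=[C:2]=[CH2:4].C[Si](C)(C)[C:8]#[CH:3]>>C[Si](C)(C)[C:8]1=[CH:3][CH2:4][C:2]1=O`.

The step drawn here, read from left to right, is a [2+2] cycloaddition of a ketene with an alkyne to a cyclobutenone.

Two molecules stand on the left, the ketene `[CH2:4]=[C:2]=O` and the trimethylsilyl alkyne `[CH:3]#[C:8][Si](C)(C)C`, and one stands on the right, the cyclobutenone `C[Si](C)(C)[C:8]1=[CH:3][CH2:4][C:2]1=O`. In the ketene, C2 is the carbonyl carbon and C4 the methylene end. The alkyne is terminal: C3 carries a hydrogen and C8 the trimethylsilyl group. C4-C3 is a new bond, joining the methylene end to the hydrogen-bearing alkyne carbon. C2-C8 is the other new bond, joining the carbonyl carbon to the silicon-bearing alkyne carbon. No bond between labelled atoms is gone altogether. C4-C2, a double bond in the ketene, drops to a single bond, and C8-C3, a triple bond in the alkyne, is drawn as a double bond on the product side. The product has a four-membered ring.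

Each reaction energy is the difference between the separate, relaxed molecules of the two sides: what the product side has, less what the reactant side has; energies, geometries and harmonic frequencies alike come from B3LYP-D3(BJ)/def2-SVP, gas phase; in this class two molecules become one. The electronic reaction energy of this step, -35.7 kcal/mol, becomes -30.8 kcal/mol with zero-point energy: the correction amounts to +4.9 kcal/mol. Every vibration keeps some energy even at absolute zero, its zero-point energy; two molecules end as one, so free motion has turned into further vibrations, and the product side holds more zero-point energy. Over 22,029 computed steps of every class in which two molecules become one (up to 28 non-hydrogen atoms), the corrections have their median at +4.5 kcal/mol; +3.4 kcal/mol to +5.6 kcal/mol holds four in five; so a step of no known class is estimated by its electronic reaction energy plus 4.5 kcal/mol, with 1.1 kcal/mol as the margin. That count is mostly of cycloadditions, though, and a whole class of any kind can lie outside its margin. For the 76 steps counted in this class alone the correction has a median of +4.0 kcal/mol and spans +3.5 kcal/mol to +5.2 kcal/mol in four cases of five; this step's own correction lies inside that range. With the class known, add 4.0 kcal/mol to a further step's electronic reaction energy to get the one with zero-point energy, with a margin of 1.2 kcal/mol, that range's farthest reach from its median; the two margins come from how far the corrections scatter; the error of the level itself is in neither. Worked on this step, the rule by the count of molecules gives -31.2 kcal/mol; computed: -30.8 kcal/mol; 0.4 kcal/mol apart, inside the count's margin of 1.1 kcal/mol. The class's rule, worked likewise: -35.7 kcal/mol plus 4.0 kcal/mol gives -31.7 kcal/mol, 0.9 kcal/mol from the computed -30.8 kcal/mol, inside the class's margin of 1.2 kcal/mol; of the two the rule by the count of molecules lands nearer.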